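In `CC(C)C[C:3](=[CH2:5])[CH2:6][O:8][S@:1](C)=O>>CC(C)C[C:3]([CH2:5][S@@:1](C)(=O)=[O:8])=[CH2:6]` the bond to be made is C5-S1 and the bond to be broken is C6-O8.

As drawn, from left to right, this step is a [2,3] rearrangement of an allyl sulfinate to an allyl sulfone.

In the reactant, C6 holds O8, O8 holds S1, and S1 carries a methyl group and a second oxygen atom. C3 carries the branched alkyl chain and a double bond to C5. In the drawn product, S1 is bonded to C5 and carries two oxygen atoms and the methyl group. C3-C6 rises to a double bond, C5-C3 drops to a single bond, and O8-S1 rises to a double bond. At the saddle point the reacting atoms form a ring of five atoms: S1, O8, C6, C3 and C5.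

That saddle point and the minima on both sides were optimised at B3LYP-D3(BJ)/def2-SVP, and each other level is a single point on those geometries. Three questions are open. How high is the barrier at each level? What reaction energy does each level give? And how far does each barrier stand from the one at the geometry's own level?

The barrier comes first. What follows is electronic energy at B3LYP-D3(BJ)/def2-SVP in the gas phase wherever nothing else is named, with each barrier counted from the reactant at its lowest located minimum. The sulfinate faces a barrier of 35.3 kcal/mol in electronic energy above the reactant at its lowest located minimum at B3LYP-D3(BJ)/def2-SVP in the gas phase. The first single point returns a barrier of 34.7 kcal/mol in electronic energy above the reactant at its lowest located minimum at B3LYP/6-31G(d)//B3LYP-D3(BJ)/def2-SVP in the gas phase. Next stands a barrier of 42.8 kcal/mol in electronic energy above the reactant at its lowest located minimum at M06-2X/6-31G(d)//B3LYP-D3(BJ)/def2-SVP in the gas phase. The following single point yields a barrier of 37.9 kcal/mol in electronic energy above the reactant at its lowest located minimum at M06-2X/def2-TZVP//B3LYP-D3(BJ)/def2-SVP in the gas phase. Another one delivers a barrier of 30.4 kcal/mol in electronic energy above the reactant at its lowest located minimum at PBE0-D3(BJ)/def2-TZVP//B3LYP-D3(BJ)/def2-SVP in the gas phase. The series closes with a barrier of 35.2 kcal/mol in electronic energy above the reactant at its lowest located minimum at ωB97X-D/def2-TZVP//B3LYP-D3(BJ)/def2-SVP in the gas phase.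

What energy separates the sulfinate from the sulfone? For this pair the calculation has a reaction energy in electronic energy between the separate, relaxed molecules of the two sides at B3LYP-D3(BJ)/def2-SVP in the gas phase that comes to 2.7 kcal/mol. The first single point offers a reaction energy in electronic energy between the separate, relaxed molecules of the two sides at B3LYP/6-31G(d)//B3LYP-D3(BJ)/def2-SVP in the gas phase that comes to -0.3 kcal/mol. Then comes a reaction energy in electronic energy between the separate, relaxed molecules of the two sides at M06-2X/6-31G(d)//B3LYP-D3(BJ)/def2-SVP in the gas phase that comes to 0.2 kcal/mol. The series continues with a reaction energy in electronic energy between the separate, relaxed molecules of the two sides at M06-2X/def2-TZVP//B3LYP-D3(BJ)/def2-SVP in the gas phase that comes to -10.3 kcal/mol. Another entry is a reaction energy in electronic energy between the separate, relaxed molecules of the two sides at PBE0-D3(BJ)/def2-TZVP//B3LYP-D3(BJ)/def2-SVP in the gas phase that comes to -15.6 kcal/mol. The pair ends with a reaction energy in electronic energy between the separate, relaxed molecules of the two sides at ωB97X-D/def2-TZVP//B3LYP-D3(BJ)/def2-SVP in the gas phase that comes to -14.0 kcal/mol.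

That leaves the distance of each single point from the geometry's own level. Taking the levels in the same order, set against B3LYP-D3(BJ)/def2-SVP, B3LYP/6-31G(d)//B3LYP-D3(BJ)/def2-SVP moves the barrier, counted from the reactant at its lowest located minimum, by 0.6 kcal/mol, which counts as about the same, both in electronic energy in the gas phase. In turn, set against B3LYP-D3(BJ)/def2-SVP, M06-2X/6-31G(d)//B3LYP-D3(BJ)/def2-SVP raises the barrier, counted from the reactant at its lowest located minimum, by 7.5 kcal/mol, both in electronic energy in the gas phase. Then, set against B3LYP-D3(BJ)/def2-SVP, M06-2X/def2-TZVP//B3LYP-D3(BJ)/def2-SVP raises the barrier, counted from the reactant at its lowest located minimum, by 2.6 kcal/mol, both in electronic energy in the gas phase. Subsequently, set against B3LYP-D3(BJ)/def2-SVP, PBE0-D3(BJ)/def2-TZVP//B3LYP-D3(BJ)/def2-SVP lowers the barrier, counted from the reactant at its lowest located minimum, by 4.9 kcal/mol, both in electronic energy in the gas phase. Finally, set against B3LYP-D3(BJ)/def2-SVP, ωB97X-D/def2-TZVP//B3LYP-D3(BJ)/def2-SVP moves the barrier, counted from the reactant at its lowest located minimum, by 0.1 kcal/mol, which counts as about the same, both in electronic energy in the gas phase.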